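What could the forecaster see? It had no number of the calculation in front of it. It did have the two structures, the bonds that change, the level and the medium. The drawing runs `CS(=O)(=O)[N:5]=[N+:3]=[N-:7].c1cc([C:9]#[CH:1])co1>>CS(=O)(=O)[n:5]1[n:3][n:7][c:9](-c2ccoc2)[cH:1]1`.

The step drawn here, read from left to right, is a 1,3-dipolar cycloaddition of an azide to an alkyne.

Partner A is `CS(=O)(=O)[N:5]=[N+:3]=[N-:7]`, which bears N3, N5 and N7, and partner B is `[CH:1]#[C:9]c1ccoc1`, which bears C1 and C9. N5 carries the methylsulfonyl group, N3 is the middle nitrogen of the chain of three, and N7 is its free end. C1 is the terminal carbon of the triple bond and bears a hydrogen, while C9 bears the furan ring. Two bonds form, N5-C1 and N7-C9. The drawn product has a five-membered ring of three nitrogens and two carbons.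

What did that suggest about the barrier? The forecaster reasoned that the sulfonyl group would pull electron density out of partner A and make it electrophilic. It expected the furan ring to raise the occupied level of partner B. Donation from partner B into partner A should then be the main interaction and should ease the barrier. The forecaster judged that the bending of partner A and the distortion of partner B would still make the step demanding. It concluded that the barrier above the complex would be set by this balance.

And the two lengths? The forecaster thought that N7 should carry the largest coefficient of the acceptor orbital. It expected N5 to be less electrophilic and to be shielded by the sulfonyl group. The forecaster concluded that N7-C9 should be the shorter bond at the transition state and N5-C1 the longer one.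

What of the overall look? The forecaster pictured both forming bonds still stretched and the ring only partly developed. It concluded that the transition state would be central.

Does one saddle point connect the two ends of the path? The calculation locates a saddle point with a single imaginary frequency of 420i cm-1. Along the path the bonds change in one stage.

How long are the two new bonds there? The optimised structure has an N5-C1 distance of 2.16 Å at the transition state. The forecast of 2.30 Å for N5-C1 is 0.14 Å longer than the calculated value and counts as a hit. The second new bond comes out with an N7-C9 distance of 2.23 Å. The forecast of 2.15 Å for N7-C9 is 0.08 Å shorter than the calculated value and counts as a hit. The forecast order of the two lengths does not hold, however: N5-C1, not N7-C9, is the shorter bond at the transition state. The path then arrives at an N5-C1 distance of 1.37 Å at the product end of the path and an N7-C9 distance of 1.38 Å.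

How high is the saddle point? The setting, unless another is named: electronic energy, ωB97M-V/def2-TZVP//B3LYP-D3(BJ)/def2-SVP, the gas phase, with a barrier measured from the complex of the two partners. The barrier in electronic energy above the complex of the two partners in the gas phase, always with the saddle point and the minima on both sides as optimised at B3LYP-D3(BJ)/def2-SVP, comes to 21.2 kcal/mol at B3LYP-D3(BJ)/def2-SVP, 22.2 kcal/mol at B3LYP-D3(BJ)/def2-TZVP, 23.9 kcal/mol at ωB97X-D/6-311+G(d,p), 24.3 kcal/mol at ωB97X-D/def2-SVP and 24.1 kcal/mol at ωB97M-V/def2-TZVP. The blind forecast of 17.5 kcal/mol for the barrier in electronic energy above the complex of the two partners at ωB97M-V/def2-TZVP//B3LYP-D3(BJ)/def2-SVP in the gas phase lies 6.6 kcal/mol under the calculated value. Over the whole step comes a -62.2 kcal/mol reaction energy at ωB97M-V/def2-TZVP//B3LYP-D3(BJ)/def2-SVP in the gas phase, in electronic energy, between the minima at the two ends of the path.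

Now the look of the saddle point. The charges are IAO charges and the bond orders are of Wiberg's kind, in the IAO basis, at B3LYP-D3(BJ)/def2-SVP. For the two new bonds the structure there has an N5-C1 bond order of 0.28 at the transition state and an N7-C9 bond order of 0.29. Of the bonds already present, it has an N3-N7 bond order of 2.18 and a C1-C9 bond order of 2.46. N5-C1 makes up 44% of the stretching of the two forming bonds in the imaginary mode, and N7-C9 makes up 56% of the stretching of the two forming bonds in the imaginary mode. Along the path N5-C1 and N7-C9 change together. N5-C1 and N7-C9 are about equally far along at the transition state, with a synchronicity of 0.99 at the transition state. N5-C1 has made 23% of its change in bond order at the transition state, and N7-C9 has made 22% of its change in bond order. On average the two forming bonds stand at 23% of their change in bond order. The blind forecast that the transition state would be central does not hold: this is an early transition state.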